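The forecaster began from one drawn step, `CO/[C:8](=[CH:2]\CCCC[CH:9]=[CH2:5])[CH:3]=[CH2:7]>>CO[C:8]1=[CH:3][CH2:7][CH2:5][C@H:9]2CCCC[C@@H:2]21`, and its opening thought concerned the methoxy group. As drawn, from left to right, this step is an intramolecular Diels-Alder reaction. What can be read off the drawing? The diene runs through C7, C3, C8 and C2, and the methoxy group stands on C8. A chain of four methylene carbons links C2 to C9, and C9 is double-bonded to the end carbon C5. Two bonds form, C2-C9 and C7-C5, and each closes a six-membered ring. C8-C3 rises to a double bond, while C2-C8, C3-C7 and C9-C5 drop to single bonds.

The forecaster reasoned that the lone pair of the methoxy group would push electron density onto C2. It reasoned that C9 would accept charge better than C5, and that the tether would hold C9 closest to the diene. Both arguments should favour C2-C9, so the forecaster expected that bond to be considerably more developed than C7-C5. It expected C2-C9 to be the shorter of the two at the transition state. With no activating group on the alkene, the forecaster expected an ordinary thermal barrier. The tether and the methoxy group should each lower that barrier somewhat, though neither should lower it dramatically. The forecaster concluded that the transition state would be early, since both forming bonds should remain beyond their final lengths and the step should be strongly exothermic.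

What must be established before any of this can be tested? There has to be a genuine saddle point between the two ends of the path. The calculation locates one with a single imaginary frequency of 476i cm-1. At the saddle point the ring fusion is trans.

Where does each new bond stand there? The optimised structure has C2-C9 at 2.33 Å at the transition state. The forecast of 2.15 Å for C2-C9 came out 0.18 Å too short. The same question goes to the other new bond. In the calculation the saddle point has C7-C5 at 2.29 Å. The forecast of 2.35 Å for C7-C5 came out 0.06 Å too long, which counts as a hit. Set side by side, C7-C5 at the transition state, 2.29 Å, is shorter than C2-C9, 2.33 Å. What does the motion across the saddle point stretch? C2-C9 makes up 42% of the stretching of the two forming bonds in the imaginary mode, and C7-C5 makes up 58% of the stretching of the two forming bonds in the imaginary mode.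

Lengths are one ruler, and a sceptic wants a second. By bond order is meant the Wiberg bond order in the IAO basis, by charge the IAO charge, at B3LYP-D3(BJ)/def2-SVP. The saddle point carries a bond order of 0.31 for C2-C9 at the transition state and a bond order of 0.34 for C7-C5. What of the bonds that shift inside the diene? Computed values there are a bond order of 1.29 for C8-C3, a bond order of 1.44 for C2-C8 and a bond order of 1.55 for C3-C7. The old alkene bond has a bond order of 1.57 for C9-C5. Is there any intermediate stop along the way? Along the path the bonds change in one stage. How far has the reaction come at the top? C2-C9 has made 31% of its change in bond order at the transition state, and C7-C5 has made 33% of its change in bond order. C7-C5 and C2-C9 are about equally far along at the transition state. On average the two forming bonds stand at 32% of their change in bond order at the transition state. The blind forecast that the transition state would be early holds: the transition state is early.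

Only the energies remain to be known. The setting, unless another is named: enthalpy, ωB97M-V/def2-TZVP//B3LYP-D3(BJ)/def2-SVP, the gas phase, with a barrier measured from the minimum at the reactant end of the path. What is the balance of the whole step? The calculation arrives at a -45.6 kcal/mol reaction energy at ωB97M-V/def2-TZVP//B3LYP-D3(BJ)/def2-SVP in the gas phase, in enthalpy, between the minima at the two ends of the path. How high is the climb to the saddle point? The step faces a 19.0 kcal/mol barrier at ωB97M-V/def2-TZVP//B3LYP-D3(BJ)/def2-SVP in the gas phase, in enthalpy, above the minimum at the reactant end of the path. The blind forecast of 26.0 kcal/mol for the barrier in enthalpy above the minimum at the reactant end of the path at ωB97M-V/def2-TZVP//B3LYP-D3(BJ)/def2-SVP in the gas phase came out 7.0 kcal/mol too high.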